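`COC(=O)c1ccc(-c2cn[c:2]([N:8]=[N+:9]=[N-:7])[n:6]c2)cc1`

I start with what is attached. A six-membered ring with two nitrogens carries the azide group on C2, and C2 sits between two ring nitrogens, one of them N6. The azide chain runs N8, N9, N7, with N8 on C2 and N7 at the free end. Across the ring from C2 sits a benzene ring, and that benzene ring bears a methyl ester group at its opposite corner. Neither group touches the reacting atoms. Here is the reaction as drawn: `COC(=O)c1ccc(-c2cn[c:2]([N:8]=[N+:9]=[N-:7])[n:6]c2)cc1>>COC(=O)c1ccc(-c2cn[c:2]3[n:8][n:9][n:7][n:6]3c2)cc1`.

As drawn, from left to right, this step is an azide-tetrazole ring closure.

I read the change off the drawing. N7 is the free end of the chain and N6 is the ring nitrogen beside C2, so N6-N7 forms. No atom leaves and no atom comes in. The product has a new five-membered ring fused to the six-membered one. Its members are C2, N8, N9, N7 and N6.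

Now the calculation. The saddle point and the minima on both sides were optimised at B3LYP-D3(BJ)/def2-SVP, and every other level here is a single point on those geometries. I have three questions. How high is the saddle point? How far does that number differ from level to level? What is the reaction energy at each level?

I fix the terms first: energies are given in electronic energy at B3LYP-D3(BJ)/def2-SVP in the gas phase, unless something else is named, and a barrier is counted from the reactant at its lowest located minimum. I begin at the geometry's own level, where this ring closure carries a barrier in electronic energy above the reactant at its lowest located minimum at B3LYP-D3(BJ)/def2-SVP in the gas phase that comes to 25.0 kcal/mol. I keep the basis set and take the next level. The step there has a barrier in electronic energy above the reactant at its lowest located minimum at B3LYP/def2-SVP//B3LYP-D3(BJ)/def2-SVP in the gas phase that comes to 25.6 kcal/mol. Now I change the basis set. This closure then shows a barrier in electronic energy above the reactant at its lowest located minimum at B3LYP-D3(BJ)/def2-TZVP//B3LYP-D3(BJ)/def2-SVP in the gas phase that comes to 24.7 kcal/mol. I keep that basis set and change the functional. The calculation arrives at a barrier in electronic energy above the reactant at its lowest located minimum at PBE0-D3(BJ)/def2-TZVP//B3LYP-D3(BJ)/def2-SVP in the gas phase that comes to 24.1 kcal/mol.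

Now the two sides of the step, in the same order of levels. I begin with a 6.5 kcal/mol reaction energy in electronic energy between the separate, relaxed molecules of the two sides at B3LYP-D3(BJ)/def2-SVP in the gas phase. The next entry is a 7.4 kcal/mol reaction energy in electronic energy between the separate, relaxed molecules of the two sides at B3LYP/def2-SVP//B3LYP-D3(BJ)/def2-SVP in the gas phase. After it I have a 6.5 kcal/mol reaction energy in electronic energy between the separate, relaxed molecules of the two sides at B3LYP-D3(BJ)/def2-TZVP//B3LYP-D3(BJ)/def2-SVP in the gas phase. The last one is a 1.0 kcal/mol reaction energy in electronic energy between the separate, relaxed molecules of the two sides at PBE0-D3(BJ)/def2-TZVP//B3LYP-D3(BJ)/def2-SVP in the gas phase.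

Next I set each barrier against the geometry's own level, and I keep the order. I take the level on the same basis set. In electronic energy in the gas phase, the change from B3LYP-D3(BJ)/def2-SVP to B3LYP/def2-SVP//B3LYP-D3(BJ)/def2-SVP moves the barrier, counted from the reactant at its lowest located minimum, by 0.6 kcal/mol, which counts as about the same. I turn to the other basis set. In electronic energy in the gas phase, the change from B3LYP-D3(BJ)/def2-SVP to B3LYP-D3(BJ)/def2-TZVP//B3LYP-D3(BJ)/def2-SVP moves the barrier, counted from the reactant at its lowest located minimum, by 0.2 kcal/mol, which counts as about the same. One level remains. In electronic energy in the gas phase, the change from B3LYP-D3(BJ)/def2-SVP to PBE0-D3(BJ)/def2-TZVP//B3LYP-D3(BJ)/def2-SVP moves the barrier, counted from the reactant at its lowest located minimum, by 0.9 kcal/mol, which counts as about the same.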